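`[H]/[N:7]=[C:5](\C)[CH:4]=[C:8]=C.[CH4:9]`

What barrier does this step have at each of two levels of theory, how far apart do the two values lie, and where does that gap stand within the step's class? In the imine, C5 carries a methyl group, N7 carries one hydrogen, C4 carries one hydrogen, and C8, the middle carbon of an allene unit, carries a terminal methylene group; the partner is methane. The reaction as drawn is `[H]/[N:7]=[C:5](\C)[CH:4]=[C:8]=C.[CH4:9]>>C=[C:8](/[CH:4]=[C:5](/C)[NH2:7])[CH3:9]`. In this step, as in every member of its class, a carbon-carbon bond forms, a hydrogen-nitrogen bond forms, a carbon-hydrogen bond breaks, a carbon-carbon single bond becomes a double bond, a carbon-carbon double bond becomes a single bond and a carbon-nitrogen double bond becomes a single bond; the members are steps that start from two molecules, all from a public data set and recomputed here. Membership goes by the changing bonds and by which of them share an atom, not by what else the molecules bear; the largest member has 9 non-hydrogen atoms. The chain of the imine has a double bond between N7 and C5, a single bond between C5 and C4, and a double bond between C4 and C8. Methane contributes C9 and H9, and C9-H9 breaks. H9 passes to N7, where N7-H9 forms, and C9 binds to C8, where C9-C8 forms. Along the chain, C5-N7 drops to a single bond, C5-C4 rises to a double bond and C8-C4 drops to a single bond. At the saddle point, C9, H9, N7, C5, C4 and C8 make up a ring of six atoms. In the product, C8 now bears the new methyl group C9, and N7 now bears two hydrogens, the former H9 among them, as an amino group on C5. The geometries come from B3LYP-D3(BJ)/def2-SVP; the barriers, electronic energies in the gas phase, count from the separated molecules. Between M06-2X/def2-TZVP and ωB97M-V/def2-TZVP this step's barrier moves by +0.6 kcal/mol: from 49.7 kcal/mol to 50.3 kcal/mol. Its class, 51 steps computed alike, has a median of +0.7 kcal/mol for that change, with eight of ten from -0.1 kcal/mol to +1.1 kcal/mol: this step lies inside that span. Here the allowance outweighs the class's median move, +0.7 kcal/mol; take the barrier at M06-2X/def2-TZVP of a next step computed alike and add the median of its class; the barrier at ωB97M-V/def2-TZVP should lie within 0.8 kcal/mol of that: the sum lay that near in eight of ten or more of the steps counted. With nothing added this step's barriers at M06-2X/def2-TZVP and at ωB97M-V/def2-TZVP lie 0.6 kcal/mol apart; adding the median gives 50.4 kcal/mol and leaves 0.1 kcal/mol: within the allowance. The 51 steps counted include this step.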